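In the nitrone `C/[N+:3]([O-:8])=[CH:5]/C1CC1`, C5 carries a cyclopropyl group and a hydrogen and is double-bonded to N3. N3 bears a methyl group and the negatively charged oxygen O8. In the alkyne `N#CC[C:2]#[CH:9]`, the triple bond joins C9, which carries a hydrogen, to C2, which carries a cyanomethyl group. The two ends of the nitrone, C5 and O8, can meet the two alkyne carbons in two ways, and the paths differ only in which way the alkyne lies across the nitrone. The substituted carbon at carbon path, `C/[N+:3]([O-:8])=[CH:5]/C1CC1.N#CC[C:2]#[CH:9]>>C[N:3]1[O:8][CH:9]=[C:2](CC#N)[C@@H:5]1C1CC1`, forms C5-C2 and O8-C9. The substituted carbon at oxygen path, `C/[N+:3]([O-:8])=[CH:5]/C1CC1.N#CC[C:2]#[CH:9]>>C[N:3]1[O:8][C:2](CC#N)=[CH:9][C@@H:5]1C1CC1`, forms C5-C9 and O8-C2. On both, C5-N3 drops to a single bond and the triple bond C2-C9 drops to a double bond. Either way the product holds a five-membered ring with nitrogen and oxygen as neighbours.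

The forecaster reasoned that the methylene would insulate the triple bond from the cyano group, so that the alkyne should behave like a simple alkyl-substituted terminal alkyne. The forecaster expected the leading pairing to be the filled nitrone orbital, mistakenly taken to have its largest part on C5 when in a nitrone that part lies on the oxygen, and the empty alkyne orbital with its largest part on C9. On that premise, the pairing should match C5 with C9 and should leave O8 to close onto C2. The forecaster argued that the cyanomethyl group would press against the cyclopropyl group if C2 bonded to C5, and that a place beside O8 would cost little. The forecaster expected that the substituted carbon at oxygen path would have the lower barrier.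

Unless something else is named, an energy here is an electronic energy at ωB97M-V/def2-TZVP on geometries from B3LYP-D3(BJ)/def2-SVP in the gas phase and a barrier is counted from the separated molecules. The blind forecast that the substituted carbon at oxygen path would have the lower barrier does not hold: the barrier in electronic energy above the separated molecules at ωB97M-V/def2-TZVP//B3LYP-D3(BJ)/def2-SVP in the gas phase on the substituted carbon at oxygen path, 9.9 kcal/mol, and that on the substituted carbon at carbon path, 10.5 kcal/mol, are about the same.

The saddle points themselves come next. On both paths the reacting atoms form a ring of five atoms at the transition state. The bond orders are of Wiberg's kind, in the IAO basis, at B3LYP-D3(BJ)/def2-SVP. For the pair C5-C2 and O8-C9, the calculation finds lengths of 2.26 Å for C5-C2 and 2.03 Å for O8-C9 at the transition state of the substituted carbon at carbon path. Bond orders tell how far these two bonds have come: C5-C2 has covered 31% of the way to its product bond order, and O8-C9 has covered 31% of the way to its product bond order. O8-C9 and C5-C2 are about equally far along at the transition state of the substituted carbon at carbon path. The other path has lengths of 2.21 Å for C5-C9 and 2.10 Å for O8-C2 at the transition state of the substituted carbon at oxygen path. Its bond orders give a second pair of values: C5-C9 has covered 33% of the way to its product bond order, and O8-C2 has covered 29% of the way to its product bond order. The transition state is early in both paths.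

The products are `CN1OC=C(CC#N)[C@@H]1C1CC1` from the substituted carbon at carbon path and `CN1OC(CC#N)=C[C@@H]1C1CC1` from the substituted carbon at oxygen path. The reaction energy in electronic energy between the separate, relaxed molecules of the two sides at ωB97M-V/def2-TZVP//B3LYP-D3(BJ)/def2-SVP in the gas phase on the substituted carbon at oxygen path, -54.1 kcal/mol, is lower than that on the substituted carbon at carbon path, -52.3 kcal/mol.

Now the two barriers, side by side: the barrier in electronic energy above the separated molecules at ωB97M-V/def2-TZVP//B3LYP-D3(BJ)/def2-SVP in the gas phase of the substituted carbon at carbon path and that of the substituted carbon at oxygen path lie 0.6 kcal/mol apart, which counts as about the same. The substituted carbon at oxygen path and the substituted carbon at carbon path lie too close to name a winner. The barrier in electronic energy above the separated molecules at B3LYP-D3(BJ)/def2-SVP in the gas phase on the substituted carbon at oxygen path, 5.5 kcal/mol, and that on the substituted carbon at carbon path, 5.9 kcal/mol, are about the same.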